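Let us put on the board what the forecaster could see, and what not. It had the two drawn molecules, the list of bonds that change, and the level and medium of the question. It had no energy, no length and no bond order from the calculation.

The whole reaction is `[CH:7]#[N+:9][NH-:5].Fc1ccc([C:1]#[CH:4])cc1>>Fc1ccc(-[c:1]2[nH:5][n:9][cH:7][cH:4]2)cc1`. To fix the names, partner A is `[CH:7]#[N+:9][NH-:5]`, which bears N5, C7 and N9, and partner B is `[CH:4]#[C:1]c1ccc(F)cc1`, which bears C1 and C4. Reading the drawing, C7-C4 forms and N5-C1 forms, and these two new bonds close a five-membered ring in the product. The fluorine sits on the six-membered ring, at the position opposite the carbon that is bonded to C1. C4 carries a hydrogen, C1 carries the aryl group.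

Now the reasoning from the structures alone. The forecaster reasoned that the frontier density of the three-atom partner sits on its two ends, with the greater weight on C7. It thought that the alkyne has its greater weight on the terminal carbon C4, so the carbon-carbon contact should be the tighter of the two at the saddle point. The aryl group on C1 was expected to keep the nitrogen-carbon contact longer, by its conjugation with the alkyne and by its size. The fluorine, in the forecaster's view, would change hardly anything. For the energy, the forecaster assumed a small electronic climb, with the bending of the linear partner expected to be the main cost. It reasoned that bringing two molecules into one in the gas phase would add an entropic penalty of about the same size. The forecaster argued that the product ring should be very stable, so the reaction should release much energy. From that, and from the long contacts, it concluded that the saddle point should lie near the reactant side.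

We turn to the computed saddle point, where the reacting atoms form a ring of five atoms, and we begin with geometry. Along the carbon-carbon contact the optimised structure has a C7-C4 distance of 2.31 Å at the transition state. The forecast of 2.20 Å for C7-C4 came out 0.11 Å too short, which counts as a hit. For scale, the path ends with a C7-C4 distance of 1.42 Å at the product end of the path. On the nitrogen side we find an N5-C1 distance of 2.49 Å at the transition state. As to that second length, the forecast of 2.52 Å for N5-C1 came out 0.03 Å too long, which counts as a hit. This contact finishes as an N5-C1 distance of 1.37 Å at the product end of the path. The vibration that carries the system over the top is a single imaginary frequency of 399i cm-1.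

Next we ask how high the saddle point stands. A word on conventions: the level is ωB97M-V/def2-TZVP//B3LYP-D3(BJ)/def2-SVP in the gas phase and the energies are given in free energy (low modes after Grimme, 1 atm), unless something else is named; a barrier is counted from the separated molecules. We can split the electronic climb between the two molecules. Bending the three-atom unit takes 9.5 kcal/mol of electronic energy to distort partner A into its transition-state shape at B3LYP-D3(BJ)/def2-SVP in the gas phase. The alkyne asks for 6.1 kcal/mol of electronic energy to distort partner B into its transition-state shape at B3LYP-D3(BJ)/def2-SVP in the gas phase. Against these stands an electronic interaction energy of -10.1 kcal/mol between the two distorted partners at the transition state at B3LYP-D3(BJ)/def2-SVP in the gas phase. What remains on that surface is a barrier of 5.6 kcal/mol in electronic energy above the separated molecules at B3LYP-D3(BJ)/def2-SVP in the gas phase. For the free energy at the reference level, the calculation finds a barrier of 21.1 kcal/mol in free energy (low modes after Grimme, 1 atm) above the separated molecules at ωB97M-V/def2-TZVP//B3LYP-D3(BJ)/def2-SVP in the gas phase. On the height of the climb, the blind forecast of 22.0 kcal/mol for the barrier in free energy (low modes after Grimme, 1 atm) above the separated molecules at ωB97M-V/def2-TZVP//B3LYP-D3(BJ)/def2-SVP in the gas phase came out 0.9 kcal/mol too high, which counts as a hit.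

On the far side of the saddle point we have a reaction energy in free energy (low modes after Grimme, 1 atm) between the separate, relaxed molecules of the two sides at ωB97M-V/def2-TZVP//B3LYP-D3(BJ)/def2-SVP in the gas phase that comes to -91.6 kcal/mol.

The remaining question is where on the way from reactants to product the saddle point sits, and for that we count bond orders. Here by bond order is meant the Wiberg bond order in the IAO basis, by charge the IAO charge, at B3LYP-D3(BJ)/def2-SVP. The two new contacts appear as C7-C4 with a bond order of 0.24 at the transition state and N5-C1 with a bond order of 0.17. Within the alkyne we read C4-C1 with a bond order of 2.59. In terms of progress, on average the two forming bonds stand at 16% of their change in bond order. The blind forecast that the transition state would be early holds: the transition state is early.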